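What does this step do to its atoms, and what sits at each atom that reacts?

Look at the groups on the reacting atoms in the reaction as drawn: `[CH:2]#[N+:5][NH-:4].c1ccc(C[C:1]#[CH:3])nc1>>c1ccc(C[c:1]2[cH:2][n:5][nH:4][cH:3]2)nc1`. As drawn, from left to right, this step is a 1,3-dipolar cycloaddition of a nitrile imine to an alkyne.

The nitrile imine is a chain of three atoms, C2, N5 and N4. C2 carries one hydrogen and is joined to N5 by a triple bond. N5 bears the formal positive charge, and N4 bears the formal negative charge and one hydrogen. The alkyne has two unlike ends. C3 is the terminal carbon and carries a hydrogen. C1 carries a methylene group bonded to a pyridine ring at the ring carbon next to the ring nitrogen. Two bonds form: C2-C1 joins the carbon end of the chain to the substituted alkyne carbon, and N4-C3 joins the nitrogen end to the terminal alkyne carbon. The product is a pyrazole, a ring of five atoms in the order C1, C2, N5, N4, C3, with no formal charges. In it C2-N5 and C1-C3 are drawn as ring bonds, where the reactants have them as triple bonds.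

A solvent model enters by single points alone, on the geometries optimised in the gas phase; a barrier is counted from the separated molecules; the barriers told here are electronic energies, all at B3LYP-D3(BJ)/def2-SVP. This step's barrier is 6.7 kcal/mol in the gas phase and 9.1 kcal/mol in a conductor-like polarizable continuum model of acetonitrile, a shift of +2.4 kcal/mol with the change of medium. Looking at all 341 counted steps of this class, the median of the shifts is +2.1 kcal/mol, and +1.3 kcal/mol to +3.1 kcal/mol is the span of eight in ten; this step is one of the counted; it lies within that span. Should a further step of the class come up, add 2.1 kcal/mol to the value in the gas phase, and the result estimates that step's barrier in the conductor-like model of acetonitrile, the margin being 1.0 kcal/mol, the farthest that the span runs from its median; the margin tells how well the one medium's barrier can stand in for the other's, nothing on the continuum model's accuracy. This step's barrier by the rule is 6.7 kcal/mol plus 2.1 kcal/mol, which is 8.8 kcal/mol, while the conductor-like model of acetonitrile gives 9.1 kcal/mol, and that leaves 0.3 kcal/mol, inside the margin; without the 2.1 kcal/mol of the rule the gap is 2.4 kcal/mol.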